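The bonds to be made and broken are those between the labelled atoms of `O=[C:1]=[C:5](F)F.CO[C:8]#[CH:9]>>CO[C:8]1=[CH:9][C:1](=O)[C:5]1(F)F`. The step drawn here, read from left to right, is a [2+2] cycloaddition of a ketene with an alkyne to a cyclobutenone. The left side holds two molecules. In difluoroketene, C1 is doubly bonded to an oxygen atom and to C5, and C5 carries two fluorine atoms. In methoxyacetylene, a triple bond joins C8 and C9; C8 carries the methoxy group through its oxygen atom, and C9 carries one hydrogen atom. The right side holds one molecule, a cyclobutenone with a four-membered carbon ring. Two bonds are new in this product: C5-C8 forms and C1-C9 forms. No pair of atoms joined on the left is parted on the right. C1-C5, a double bond in the ketene, drops to a single bond. C8-C9, a triple bond in the alkyne, stands as the double bond of the ring. The two levels differ in how the energy is computed, not in the structures: the geometries are those of B3LYP-D3(BJ)/def2-SVP; electronic energies in the gas phase are used throughout; a reaction energy is the difference between the separate, relaxed molecules of the two sides. This step's reaction energy reads -82.1 kcal/mol at B3LYP/def2-SVP and -86.3 kcal/mol at B3LYP-D3(BJ)/def2-SVP; the shift is -4.2 kcal/mol. Over 76 counted steps of this class, the median shift is -5.5 kcal/mol, with eight of ten between -7.5 kcal/mol and -4.1 kcal/mol; this step, one of those counted, lies inside that span. As to a further step of the class, the reaction energy at B3LYP-D3(BJ)/def2-SVP is estimated as the one at B3LYP/def2-SVP less 5.5 kcal/mol, give or take 2.0 kcal/mol, as far as that span reaches from the median; the margin is on the shift between the two levels alone, not on how accurate either level is. For this step the rule yields -82.1 kcal/mol less 5.5 kcal/mol, that is -87.6 kcal/mol; the value computed at B3LYP-D3(BJ)/def2-SVP is -86.3 kcal/mol, a gap of 1.3 kcal/mol, inside the margin.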